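`[CH2:1]=[N+:9]=[N-:8].C[C:7]#[C:6]c1c(F)c(F)c(F)c(F)c1F`

The question is what number counts as the barrier of this step, and how that number moves with the kind of energy and the level of theory. C7 carries a methyl group, C6 carries a benzene ring with five fluorines, and C1 is the methylene end of the diazo compound, tied through N9 to the terminal N8. The reaction as drawn is `[CH2:1]=[N+:9]=[N-:8].C[C:7]#[C:6]c1c(F)c(F)c(F)c(F)c1F>>C[C:7]1=[C:6](c2c(F)c(F)c(F)c(F)c2F)[CH2:1][N:9]=[N:8]1`. Two bonds form, C1-C6 and N8-C7, while C1-N9 drops to a single bond and C6-C7 drops to a double bond. The product holds a ring of five atoms. As drawn, from left to right, this step is a 1,3-dipolar cycloaddition of a diazo compound to an alkyne.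

From the structures one would expect the fluorinated ring to pull electron density out of the triple bond and make the alkyne a decent acceptor. That pull should lower the barrier against an unactivated dialkylalkyne. The forecaster also thought that bending the linear alkyne would cost energy at the transition state. The forecaster reasoned that two new sigma bonds would replace one pi bond of the alkyne and the partial pi character of the dipole. The step should then be strongly exothermic.

In what comes next, energies are given in electronic energy at ωB97M-V/def2-TZVP//B3LYP-D3(BJ)/def2-SVP in the gas phase and a barrier is counted from the complex of the two partners, unless something else is named. The calculation gives a barrier that comes to 20.8 kcal/mol above the complex of the two partners, in electronic energy at ωB97M-V/def2-TZVP//B3LYP-D3(BJ)/def2-SVP in the gas phase. On the height of this climb, the blind forecast of 18.0 kcal/mol for the barrier in electronic energy above the complex of the two partners at ωB97M-V/def2-TZVP//B3LYP-D3(BJ)/def2-SVP in the gas phase was 2.8 kcal/mol too low.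

Zero-point energy is the energy of vibration that a molecule keeps even in its lowest state. With that term included, the saddle point carries a barrier that comes to 21.4 kcal/mol above the complex of the two partners, in electronic energy with zero-point energy at ωB97M-V/def2-TZVP//B3LYP-D3(BJ)/def2-SVP in the gas phase. Enthalpy brings a barrier that comes to 20.2 kcal/mol above the complex of the two partners, in enthalpy at ωB97M-V/def2-TZVP//B3LYP-D3(BJ)/def2-SVP in the gas phase. Passing to free energy, the harmonic treatment yields a barrier that comes to 24.7 kcal/mol above the complex of the two partners, in free energy (harmonic, 1 atm) at ωB97M-V/def2-TZVP//B3LYP-D3(BJ)/def2-SVP in the gas phase. With low modes treated after Grimme, the figure becomes a barrier that comes to 23.2 kcal/mol above the complex of the two partners, in free energy (low modes after Grimme, 1 atm) at ωB97M-V/def2-TZVP//B3LYP-D3(BJ)/def2-SVP in the gas phase. The other standard state gives a barrier that comes to 24.7 kcal/mol above the complex of the two partners, in free energy (harmonic, 1 M) at ωB97M-V/def2-TZVP//B3LYP-D3(BJ)/def2-SVP in the gas phase, and for the Grimme treatment a barrier that comes to 23.2 kcal/mol above the complex of the two partners, in free energy (low modes after Grimme, 1 M) at ωB97M-V/def2-TZVP//B3LYP-D3(BJ)/def2-SVP in the gas phase.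

The same geometries can also be taken to other levels of theory. The barrier in electronic energy above the complex of the two partners in the gas phase, always with the saddle point and the minima on both sides as optimised at B3LYP-D3(BJ)/def2-SVP, comes to 19.7 kcal/mol at B3LYP-D3(BJ)/def2-SVP, 21.8 kcal/mol at M06-2X/def2-TZVP, 18.6 kcal/mol at PBE0-D3(BJ)/def2-SVP and 20.8 kcal/mol at ωB97M-V/def2-TZVP. Set against the level of the geometries, in electronic energy in the gas phase, the change from B3LYP-D3(BJ)/def2-SVP to M06-2X/def2-TZVP//B3LYP-D3(BJ)/def2-SVP raises the barrier, counted from the complex of the two partners, by 2.1 kcal/mol. For the remaining level, in electronic energy in the gas phase, the change from B3LYP-D3(BJ)/def2-SVP to PBE0-D3(BJ)/def2-SVP//B3LYP-D3(BJ)/def2-SVP lowers the barrier, counted from the complex of the two partners, by 1.1 kcal/mol.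

The path ends at the ring. The calculation arrives at a -47.9 kcal/mol reaction energy between the minima at the two ends of the path, in electronic energy at B3LYP-D3(BJ)/def2-SVP in the gas phase. The step also has a -52.7 kcal/mol reaction energy between the minima at the two ends of the path, in electronic energy at ωB97M-V/def2-TZVP//B3LYP-D3(BJ)/def2-SVP in the gas phase. The blind forecast of -41.0 kcal/mol for the reaction energy in electronic energy between the minima at the two ends of the path at ωB97M-V/def2-TZVP//B3LYP-D3(BJ)/def2-SVP in the gas phase was 11.7 kcal/mol too high.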